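For the step `O=[N+]([O-])c1cc[c:7]([O:6]/[CH:5]=[N:9]/c2ccccc2)cc1>>O=[N+]([O-])c1cc[c:7]([N:9](c2ccccc2)[CH:5]=[O:6])cc1`, which bonds change, and what barrier does the calculation give for it?

C7-N9 has to be made and C7-O6 has to be broken. The step drawn here, read from left to right, is a Chapman rearrangement.

The reactant is an aryl formimidate, and its three-atom chain runs O6, C5, N9. O6 is a single-bonded oxygen that links C7 to C5. C5 carries one hydrogen and is double-bonded to N9, and N9 carries an unsubstituted phenyl ring. The C5-N9 double bond is drawn with O6 and that phenyl ring on opposite sides. C7 is a carbon of a six-membered benzene ring, and a nitro group stands on the ring carbon para to C7. The nitro group and the phenyl ring on N9 lie outside the bonds that change.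

The ring bearing the nitro group keeps C7 as its point of attachment and changes partner, from O6 at one end of the chain to N9 at the other. The C7-O6 bond is lost, and C7-N9 is the new bond. O6-C5 rises to a double bond, and C5-N9 drops to a single bond. The hydrogen on C5 stays in place.

The product is a formamide: N9 now bears three carbons, namely C5, C7 and a carbon of the phenyl ring, and C5 bears its hydrogen and a double bond to O6 as a formyl group.

Electronic energies in the gas phase, barriers from the reactant at its lowest located minimum; both levels on geometries from B3LYP-D3(BJ)/def2-SVP. Between B3LYP/def2-SVP and B3LYP-D3(BJ)/def2-SVP this step's barrier moves by -1.9 kcal/mol: from 42.6 kcal/mol to 40.7 kcal/mol. Over 117 steps of the class, computed alike, that change has a median of -0.3 kcal/mol; its middle eight tenths run from -1.6 kcal/mol to +0.2 kcal/mol: this step lies under the lower end of that span. The class's median move, -0.3 kcal/mol, is small: what counts on a next step of this class computed alike is the allowance: the barrier at B3LYP/def2-SVP with the median added came within 1.3 kcal/mol of the barrier at B3LYP-D3(BJ)/def2-SVP in eight of ten or more of these steps. On this step itself 42.6 kcal/mol with the median added gives 42.3 kcal/mol, 1.6 kcal/mol from the 40.7 kcal/mol at B3LYP-D3(BJ)/def2-SVP: outside that allowance; taken as it is, the barrier at B3LYP/def2-SVP misses that at B3LYP-D3(BJ)/def2-SVP by 1.9 kcal/mol; this step is itself among the 117 steps counted.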